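I start with the ring in which the bonds change, and I write the step out: `C[C:6](C)([C:2]#[CH:9])[O:1][S@@:7](=O)C(F)(F)F>>C[C:6](C)=[C:2]=[CH:9][S@:7](=O)(C(F)(F)F)=[O:1]`. At the transition state five atoms make that ring: C6, O1, S7, C9 and C2. As drawn, from left to right, this step is a [2,3] rearrangement of a propargyl sulfinate to an allenyl sulfone. I read the bonds off the drawing. C9-S7 forms. C6-O1 breaks. O1-S7 rises to a double bond. C2-C6 rises to a double bond. C9-C2 is drawn triple on the left and double on the right. The sulfur ends up on the terminal carbon, and the trifluoromethyl group stays on the sulfur. One molecule goes in and one molecule comes out.

That settles the structures. Now the open questions. How high is the saddle point above the reactant? Is that one number or several? What happens to it when I move from electronic energy to zero-point energy, to enthalpy, to free energy? From where do I count it?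

I need a convention before any energy, so I fix it: unless something else is named, barriers are counted from the reactant at its lowest located minimum and given in electronic energy, in the gas phase, at ωB97M-V/def2-TZVP//B3LYP-D3(BJ)/def2-SVP. On that convention the calculation has a 30.4 kcal/mol barrier at ωB97M-V/def2-TZVP//B3LYP-D3(BJ)/def2-SVP in the gas phase, in electronic energy, above the reactant at its lowest located minimum. That is my anchor.

I stay at the same saddle point and change only the kind of energy. I write down a 29.1 kcal/mol barrier at ωB97M-V/def2-TZVP//B3LYP-D3(BJ)/def2-SVP in the gas phase, in electronic energy with zero-point energy, above the reactant at its lowest located minimum. Enthalpy is the next kind. Here I note a 29.0 kcal/mol barrier at ωB97M-V/def2-TZVP//B3LYP-D3(BJ)/def2-SVP in the gas phase, in enthalpy, above the reactant at its lowest located minimum. Free energy comes after that, with every vibration treated as harmonic. The computed value is a 29.9 kcal/mol barrier at ωB97M-V/def2-TZVP//B3LYP-D3(BJ)/def2-SVP in the gas phase, in free energy (harmonic, 1 atm), above the reactant at its lowest located minimum. I switch the standard state and keep the rest. That gives a 29.9 kcal/mol barrier at ωB97M-V/def2-TZVP//B3LYP-D3(BJ)/def2-SVP in the gas phase, in free energy (harmonic, 1 M), above the reactant at its lowest located minimum.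

Now the soft vibrations. The treatment of low modes after Grimme places each vibration's entropy between that of a harmonic oscillator and that of a free rotor, the softer the vibration the closer to the rotor, while zero-point energy and enthalpy stay harmonic. With this treatment I get a 29.5 kcal/mol barrier at ωB97M-V/def2-TZVP//B3LYP-D3(BJ)/def2-SVP in the gas phase, in free energy (low modes after Grimme, 1 atm), above the reactant at its lowest located minimum. The standard state changes once again. The final free-energy figure is a 29.5 kcal/mol barrier at ωB97M-V/def2-TZVP//B3LYP-D3(BJ)/def2-SVP in the gas phase, in free energy (low modes after Grimme, 1 M), above the reactant at its lowest located minimum.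

Now the zero. The reactant is one molecule, so there are no separated partners to count from. The minimum at the reactant end of the path is a starting point of its own. From it I read a 30.4 kcal/mol barrier at ωB97M-V/def2-TZVP//B3LYP-D3(BJ)/def2-SVP in the gas phase, in electronic energy, above the minimum at the reactant end of the path.

Last, where the step leads. The step has a -12.1 kcal/mol reaction energy at ωB97M-V/def2-TZVP//B3LYP-D3(BJ)/def2-SVP in the gas phase, in electronic energy, between the minima at the two ends of the path. The step shows a -1.8 kcal/mol reaction energy at B3LYP-D3(BJ)/def2-SVP in the gas phase, in electronic energy, between the minima at the two ends of the path.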